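How high is the barrier of this step, and how much does the number differ from one level of theory to another?

Take the drawing: `C[S:7][O:2][C@H:3](C)[C:8]#[C:9]Cc1ccccc1>>C[S@@:7](=[O:2])[C:9](Cc1ccccc1)=[C:8]=[CH:3]C`. On the left, S7 carries a methyl group and is bonded to O2. O2 sits on C3, which bears a methyl group and a hydrogen. C3 is joined to C8, C8 is tied by a triple bond to C9, and C9 carries a benzyl group. On the right, S7 sits on C9, and C9, C8 and C3 form a chain of two double bonds. So C9-S7 forms and C3-O2 breaks, while O2-S7 rises to a double bond and C8-C3 rises to a double bond.

As drawn, from left to right, this step is a [2,3]-sigmatropic rearrangement of a propargylic sulfenate to an allenyl sulfoxide.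

The saddle point and the minima on both sides were optimised at B3LYP-D3(BJ)/def2-SVP in the gas phase. At that saddle point the reacting atoms form a ring of five atoms. Every other level here is a single point on those structures. Two questions are open. How high is the barrier at the level of the geometry? And how far does the number shift at each other level?

Energies are given in electronic energy at B3LYP-D3(BJ)/def2-SVP in the gas phase and a barrier is counted from the reactant at its lowest located minimum, unless something else is named. The calculation gives the step a 20.3 kcal/mol barrier above the reactant at its lowest located minimum, in electronic energy at B3LYP-D3(BJ)/def2-SVP in the gas phase. Its two ends are separated by a 5.0 kcal/mol reaction energy between the reactant and the product, each at its lowest located minimum, in electronic energy at B3LYP-D3(BJ)/def2-SVP in the gas phase.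

Now keep those structures and take B3LYP/6-31G(d). This single point gives a 21.7 kcal/mol barrier above the reactant at its lowest located minimum, in electronic energy at B3LYP/6-31G(d)//B3LYP-D3(BJ)/def2-SVP in the gas phase, with a 3.3 kcal/mol reaction energy between the reactant and the product, each at its lowest located minimum, in electronic energy at B3LYP/6-31G(d)//B3LYP-D3(BJ)/def2-SVP in the gas phase. Set against the level of the geometry, going from B3LYP-D3(BJ)/def2-SVP to B3LYP/6-31G(d)//B3LYP-D3(BJ)/def2-SVP, in electronic energy in the gas phase, raises the barrier, counted from the reactant at its lowest located minimum, by 1.4 kcal/mol.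

Next comes B3LYP-D3(BJ)/def2-TZVP, where the step has a 14.1 kcal/mol barrier above the reactant at its lowest located minimum, in electronic energy at B3LYP-D3(BJ)/def2-TZVP//B3LYP-D3(BJ)/def2-SVP in the gas phase. The same single point has a -6.8 kcal/mol reaction energy between the reactant and the product, each at its lowest located minimum, in electronic energy at B3LYP-D3(BJ)/def2-TZVP//B3LYP-D3(BJ)/def2-SVP in the gas phase. In shift terms, going from B3LYP-D3(BJ)/def2-SVP to B3LYP-D3(BJ)/def2-TZVP//B3LYP-D3(BJ)/def2-SVP, in electronic energy in the gas phase, lowers the barrier, counted from the reactant at its lowest located minimum, by 6.2 kcal/mol.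

Then turn to the three M06-2X/6-31G(d), M06-2X/6-311+G(d,p) and M06-2X/def2-TZVP single points, one basis set after another. The opening one yields a 27.1 kcal/mol barrier above the reactant at its lowest located minimum, in electronic energy at M06-2X/6-31G(d)//B3LYP-D3(BJ)/def2-SVP in the gas phase, and beside it stands an 8.7 kcal/mol reaction energy between the reactant and the product, each at its lowest located minimum, in electronic energy at M06-2X/6-31G(d)//B3LYP-D3(BJ)/def2-SVP in the gas phase. For this one, going from B3LYP-D3(BJ)/def2-SVP to M06-2X/6-31G(d)//B3LYP-D3(BJ)/def2-SVP, in electronic energy in the gas phase, raises the barrier, counted from the reactant at its lowest located minimum, by 6.8 kcal/mol.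

The second one yields a 25.5 kcal/mol barrier above the reactant at its lowest located minimum, in electronic energy at M06-2X/6-311+G(d,p)//B3LYP-D3(BJ)/def2-SVP in the gas phase, paired with an 8.1 kcal/mol reaction energy between the reactant and the product, each at its lowest located minimum, in electronic energy at M06-2X/6-311+G(d,p)//B3LYP-D3(BJ)/def2-SVP in the gas phase. Here, going from B3LYP-D3(BJ)/def2-SVP to M06-2X/6-311+G(d,p)//B3LYP-D3(BJ)/def2-SVP, in electronic energy in the gas phase, raises the barrier, counted from the reactant at its lowest located minimum, by 5.2 kcal/mol.

The third one yields a 23.2 kcal/mol barrier above the reactant at its lowest located minimum, in electronic energy at M06-2X/def2-TZVP//B3LYP-D3(BJ)/def2-SVP in the gas phase, paired with a 0.6 kcal/mol reaction energy between the reactant and the product, each at its lowest located minimum, in electronic energy at M06-2X/def2-TZVP//B3LYP-D3(BJ)/def2-SVP in the gas phase. And for this last single point, going from B3LYP-D3(BJ)/def2-SVP to M06-2X/def2-TZVP//B3LYP-D3(BJ)/def2-SVP, in electronic energy in the gas phase, raises the barrier, counted from the reactant at its lowest located minimum, by 2.9 kcal/mol. By experiment this kind of rearrangement runs downhill, even where a calculation makes it uphill: in solution, propargylic sulfenates as a rule turn wholly into the allenyl sulfoxides.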